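Methoxymethyl member: `COC(=O)[N-:7]/[N+:8](C)=[N:6]/C.COC[C:3]#[CH:4]>>COC[C:3]1=[CH:4][N:6](C)[N:8](C)[N:7]1C(=O)OC`

Ethyl member: `COC(=O)[N-:7]/[N+:8](C)=[N:6]/C.CC[C:3]#[CH:4]>>CC[C:3]1=[CH:4][N:6](C)[N:8](C)[N:7]1C(=O)OC`

The pair shown is made of two reactions of a single class: each time, from left to right as drawn, a 1,3-dipolar cycloaddition of an azimine to an alkyne.

One change separates the two drawings: the group on C3 is methoxymethyl in the methoxymethyl member and ethyl in the ethyl member. Left-hand side, for both members: two separate molecules. The azimine is a chain of three nitrogens. N6 carries a methyl group and is double-bonded to N8, N8 carries a methyl group and a formal positive charge, and N7 carries the methoxycarbonyl group and a formal negative charge. The other molecule is a terminal alkyne with the triple bond C4-C3, and C4 bears the hydrogen. Right-hand side: one neutral molecule, a five-membered ring made of C3, C4, N6, N8 and N7. Two bonds are new there: N6-C4 and N7-C3. N6-N8 drops to a single bond, C4-C3 drops to a double bond, and the formal charges on N8 and N7 are gone. The changed group stands directly on C3 on both sides, on an atom whose bonds change: an alkyne carbon on the left, a ring carbon bonded to N7 and C4 on the right. The atom bonded to C3 is a methylene carbon in both members; it carries a methoxy group in the methoxymethyl member and a methyl group in the ethyl member.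

Neither the kind of energy nor the medium changes: each number is an electronic reaction energy in the gas phase; the structures of reactants and products were optimised once, at B3LYP-D3(BJ)/def2-SVP, and both levels use them; lower means more negative or less positive, and a lower member is named only where the two differ by more than 1.0 kcal/mol; both reaction energies are defined alike: the difference between the separate, relaxed molecules of the two sides, with the left-hand side subtracted.

For the reaction energy at B3LYP/def2-SVP the calculation returns -59.1 kcal/mol for the methoxymethyl member and -56.9 kcal/mol for the ethyl member, so that the methoxymethyl member lies 2.2 kcal/mol lower.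

At B3LYP-D3(BJ)/def2-SVP the methoxymethyl member shows a reaction energy of -66.3 kcal/mol, the ethyl member one of -64.8 kcal/mol: the methoxymethyl member is lower in reaction energy by 1.5 kcal/mol.

The difference, the ethyl member's reaction energy less the methoxymethyl member's, is itself a reaction energy: that of a formal exchange, the ethyl member's reaction run forwards and the methoxymethyl member's run backwards.

Putting B3LYP-D3(BJ)/def2-SVP in place of B3LYP/def2-SVP shifts the methoxymethyl member's reaction energy by -7.2 kcal/mol and the ethyl member's by -7.9 kcal/mol; that takes the difference from +2.2 kcal/mol to +1.5 kcal/mol: a change of 0.7 kcal/mol.

From 390 reactions of this class 590 pairs were formed and counted: one reaction energy shifts by 8.0 kcal/mol and a pair's difference by 0.5 kcal/mol (median sizes); in eight pairs out of ten the difference changes by 0.9 kcal/mol at most; 477 pairs can be ranked at B3LYP/def2-SVP, and at B3LYP-D3(BJ)/def2-SVP the ranking is unchanged in 439, reversed in none and lost, as too close, in 38; the pairs counted for the class include this pair.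

On a further pair from this class, the difference at B3LYP/def2-SVP serves as the estimate at B3LYP-D3(BJ)/def2-SVP, to within 0.9 kcal/mol eight times out of ten; of the 477 ranked pairs the ranking survives in 439; for a single reaction energy the median shift is 8.0 kcal/mol: at least twice a difference's 0.5 kcal/mol; what is measured is the change of level, not the error of either level.

In this pair the difference changes by 0.7 kcal/mol, within the rule's 0.9 kcal/mol; the methoxymethyl member stays the lower member, at B3LYP/def2-SVP and at B3LYP-D3(BJ)/def2-SVP.

How often such an estimate holds was counted on some computed cases of the class; for further cases it may hold less often.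

On the same geometries the more reliable ωB97M-V/def2-TZVP gives reaction energies of -64.2 kcal/mol for the methoxymethyl member and -62.8 kcal/mol for the ethyl member.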